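Begin with the drawing: `C=C/[CH:2]=[N+:5](/C)[CH2-:3].FC(F)(F)[CH:7]=[CH2:8]>>C=C[C@@H:2]1[N:5](C)[CH2:3][CH2:8][C@@H:7]1C(F)(F)F`. What sits where? C2, one end of the dipole, carries a vinyl group. C3, the other end, is a bare methylene, and N5 between them carries a methyl group. On the alkene, C7 bears the trifluoromethyl group and C8 is a bare methylene. Now make the one change: put an acetyl group on C2, and you have `[CH2-:3]/[N+:5](C)=[CH:2]\[C:4](C)=O`, the dipole of the acetyl member, facing the same alkene. Where does that change sit? Right on C2, an atom that gains a bond. In both members C2-C7 forms and C3-C8 forms.

What would you expect from the structures alone? The forecaster reasoned that the trifluoromethyl group would make the alkene an electron acceptor. The filled frontier orbital of the dipole should then donate into the empty orbital of the alkene. The acetyl group should spread the negative charge of the dipole onto oxygen and lower that filled orbital, and the forecaster expected both effects to raise the barrier. The vinyl group should raise the filled orbital and leave the dipole with less stabilization at the start. The forecaster expected the vinyl member to have the lower barrier and guessed a size for the gap.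

The setting, unless another is named: electronic energy, ωB97M-V/def2-TZVP//B3LYP-D3(BJ)/def2-SVP, the gas phase, with a barrier measured from the separated molecules. The members are compared by their exo transition states, and the endo ones are left out. The blind forecast that the vinyl member would have the lower barrier holds: the barrier in electronic energy above the separated molecules at ωB97M-V/def2-TZVP//B3LYP-D3(BJ)/def2-SVP in the gas phase for the vinyl member, -2.0 kcal/mol, is lower than that for the acetyl member, 3.7 kcal/mol. As to the size of the gap, the blind forecast of 4.0 kcal/mol for the gap by which the vinyl member would lie below the other, both barriers taken in electronic energy above the separated molecules at ωB97M-V/def2-TZVP//B3LYP-D3(BJ)/def2-SVP in the gas phase, came out 1.7 kcal/mol too small, which counts as a hit. From one member to the other, the barrier in electronic energy above the separated molecules at ωB97M-V/def2-TZVP//B3LYP-D3(BJ)/def2-SVP in the gas phase of the vinyl member lies 5.7 kcal/mol below that of the acetyl member.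

What do the two transition states look like? Take the bond at the changed atom: C2-C7 at the transition state of the acetyl member, 2.57 Å, is shorter than that bond at the transition state of the vinyl member, 2.74 Å. At the methylene end of the dipole, C3-C8 at the transition state of the acetyl member, 2.24 Å, is shorter than that bond at the transition state of the vinyl member, 2.36 Å. Within one member the two bonds differ too: C3-C8 at the transition state of the acetyl member, 2.24 Å, is shorter than C2-C7, 2.57 Å, and C3-C8 at the transition state of the vinyl member, 2.36 Å, is shorter than C2-C7, 2.74 Å.

For the bonds themselves, bond orders are Wiberg bond orders in the IAO basis, at B3LYP-D3(BJ)/def2-SVP. How far have the two forming bonds come? The mean share of their change in bond order that the two forming bonds have made at the transition state of the vinyl member, 19%, is smaller than that at the transition state of the acetyl member, 28%, and the transition state is early in both members. How evenly do they change? The synchronicity at the transition state of the vinyl member, 0.74, is smaller than that at the transition state of the acetyl member, 0.80.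

Where does each step end? The reaction energy in electronic energy between the separate, relaxed molecules of the two sides at ωB97M-V/def2-TZVP//B3LYP-D3(BJ)/def2-SVP in the gas phase for the vinyl member, -70.5 kcal/mol, is lower than that for the acetyl member, -57.8 kcal/mol. How far does the barrier gap hang on the method? The barrier in electronic energy above the separated molecules at B3LYP-D3(BJ)/def2-SVP in the gas phase for the vinyl member, -5.5 kcal/mol, is lower than that for the acetyl member, -1.6 kcal/mol.

And the barrier beside the C3-C8 distance at the transition state?

In this pair the lower barrier in electronic energy above the separated molecules at ωB97M-V/def2-TZVP//B3LYP-D3(BJ)/def2-SVP in the gas phase goes with the longer C3-C8 distance at the transition state.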